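In `CC[c:7]1o[cH:6][cH:4][cH:9]1` the ethyl group sits on C7, a ring carbon bonded to the oxygen, and C6, bonded to the same oxygen, carries a hydrogen. C7 is also bonded to C9, and C6 to C4, and each of these two carbons bears a hydrogen. In `C/[N:8]=[CH:2]/c1ccoc1` the carbon C2 of the double bond to nitrogen carries a hydrogen and a furan ring, while N8 carries a methyl group. C7 and C6 of the ethyl-bearing ring are the atoms that meet C2 and N8.

The change is drawn in `CC[c:7]1o[cH:6][cH:4][cH:9]1.C/[N:8]=[CH:2]/c1ccoc1>>CC[C@:7]12O[C@H:6]([CH:4]=[CH:9]1)[N:8](C)[C@H:2]2c1ccoc1`. That drawing joins C7 to C2 and C6 to N8, the connection named ortho. The other connection, named meta, joins C6 to C2 and C7 to N8. The fork is this: does C2 go to the ring carbon with the ethyl group or to the one with the hydrogen? Each connection goes by two names, exo and endo, with the same bonds made under both. In all four paths two bonds form, C2-N8 drops to a single bond, C7-C9 and C4-C6 each drop to a single bond, and C4-C9 rises to a double bond. The oxygen stays on both C7 and C6, as a bridge across a new ring of six atoms. The exo ortho path leads to `CC[C@@]12C=C[C@@H](O1)N(C)[C@H]2c1ccoc1`, the endo ortho path to `CC[C@]12C=C[C@H](O1)N(C)[C@H]2c1ccoc1`, the endo meta path to `CC[C@@]12C=C[C@@H](O1)[C@H](c1ccoc1)N2C` and the exo meta path to `CC[C@]12C=C[C@H](O1)[C@H](c1ccoc1)N2C`. At each transition state the reacting atoms form a ring of six atoms.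

By bond order is meant the Wiberg bond order in the IAO basis, at B3LYP-D3(BJ)/def2-SVP. How far have the new bonds come at each transition state? What barrier does each path have? And what sets the four transition states apart?

In the ortho connection the optimised structure has C7-C2 at 2.25 Å and C6-N8 at 1.80 Å at the transition state of the exo ortho path, and the two forming bonds have made 51% of their change in bond order on average. Its endo counterpart has C7-C2 at 2.08 Å and C6-N8 at 1.95 Å at the transition state of the endo ortho path, and the two forming bonds have made 51% of their change in bond order on average. In the meta connection the calculation finds C6-C2 at 1.97 Å and C7-N8 at 2.09 Å at the transition state of the endo meta path, and the two forming bonds have made 50% of their change in bond order on average. Its exo counterpart has C6-C2 at 2.12 Å and C7-N8 at 1.89 Å at the transition state of the exo meta path, and the two forming bonds have made 51% of their change in bond order on average.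

Each path now needs its barrier. Here the level is ωB97M-V/def2-TZVP//B3LYP-D3(BJ)/def2-SVP in the gas phase, energies are told in electronic energy and a barrier is measured from the separated molecules, save where something else is named. For the four paths, in rising order of the barrier in electronic energy above the separated molecules at ωB97M-V/def2-TZVP//B3LYP-D3(BJ)/def2-SVP in the gas phase: the exo meta path, 27.2 kcal/mol; the exo ortho path, 29.3 kcal/mol; the endo ortho path, 30.5 kcal/mol, and the endo meta path, 30.7 kcal/mol, about the same. The exo meta path is favoured over the exo ortho path, of the paths computed, and the barrier in electronic energy above the separated molecules at ωB97M-V/def2-TZVP//B3LYP-D3(BJ)/def2-SVP in the gas phase of the exo meta path lies 2.1 kcal/mol below that of the exo ortho path. Set beside the endo meta path, the barrier in electronic energy above the separated molecules at ωB97M-V/def2-TZVP//B3LYP-D3(BJ)/def2-SVP in the gas phase of the exo meta path lies 3.5 kcal/mol below that of the endo meta path. For the endo ortho path, the barrier in electronic energy above the separated molecules at ωB97M-V/def2-TZVP//B3LYP-D3(BJ)/def2-SVP in the gas phase of the endo ortho path lies 3.3 kcal/mol above that of the exo meta path. The four paths span a range of 3.5 kcal/mol between the lowest and the highest value of the barrier in electronic energy above the separated molecules at ωB97M-V/def2-TZVP//B3LYP-D3(BJ)/def2-SVP in the gas phase in the series.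

And what does each path come to on the product side? The ortho paths have a reaction energy on the exo ortho path of -1.5 kcal/mol in electronic energy between the separate, relaxed molecules of the two sides at ωB97M-V/def2-TZVP//B3LYP-D3(BJ)/def2-SVP in the gas phase and a reaction energy on the endo ortho path of -2.2 kcal/mol in electronic energy between the separate, relaxed molecules of the two sides at ωB97M-V/def2-TZVP//B3LYP-D3(BJ)/def2-SVP in the gas phase. The meta paths have a reaction energy on the endo meta path of -1.1 kcal/mol in electronic energy between the separate, relaxed molecules of the two sides at ωB97M-V/def2-TZVP//B3LYP-D3(BJ)/def2-SVP in the gas phase and a reaction energy on the exo meta path of -2.0 kcal/mol in electronic energy between the separate, relaxed molecules of the two sides at ωB97M-V/def2-TZVP//B3LYP-D3(BJ)/def2-SVP in the gas phase.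

Back at the transition states, how evenly do the two new bonds of a path move? In rising order of the synchronicity at the transition state: the exo ortho path, 0.81; the endo meta path, 0.89, and the exo meta path, 0.93, about the same; the endo ortho path, 0.99. Which new bond has come further on the ortho paths? C6-N8 is further along than C7-C2 at the transition state of the exo ortho path, and at the transition state of the endo ortho path, C6-N8 and C7-C2 are about equally far along. Where along its path does each transition state stand? The transition state is central in all four paths.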